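The oxazole ring of `O=[C:2]1[O:5][C@@H:4]2[CH:1]=[CH:8][C@H:7]1C[C@@H]2c1ncco1` sits on a saturated ring carbon that is bonded directly to C4, one of the reacting atoms. C4 also carries the ring oxygen O5 and the alkene carbon C1. On the other side of the bicyclic skeleton, C7 carries the carbonyl carbon C2, the alkene carbon C8 and a methylene group, and that methylene group links C7 to the carbon bearing the oxazole ring. C2 and O5 are bonded to each other and form a bridge of two atoms across the carbocycle. The carbocycle of the reactant has six members.

The step as drawn is `O=[C:2]1[C@@H:7]2C[C@H](c3ncco3)[C@@H:4]([CH:1]=[CH:8]2)[O:5]1>>O=[C:2]=[O:5].c1coc([C@H]2C[CH:7]=[CH:8][CH:1]=[CH:4]2)n1`. The step drawn here, read from left to right, is a retro-Diels-Alder loss of carbon dioxide from the bicyclic adduct of a 2-pyrone and an alkene. C7-C2 breaks and C4-O5 breaks. In the drawn products, C7-C8 rises to a double bond, C1-C4 rises to a double bond, C8-C1 drops to a single bond, and O5-C2 rises to a double bond in carbon dioxide.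

From these structures one would expect a single transition state with no intermediate, since the two cleavages should be coupled through the developing diene and the developing carbon dioxide. The forecaster reasoned that the polar bond C4-O5 would be the more stretched of the two at the transition state, since O5 could support partial negative charge with its lone pairs. The departing fragment should also gain stabilization on nearing the linear geometry of carbon dioxide. The forecaster expected C7-C2 to lag behind. The forecaster expected a late transition state with both bonds elongated. It reasoned that considerable stretching would be needed to get there, and that this stretching would fix the height of the barrier.

For what comes next, what follows is electronic energy at B3LYP-D3(BJ)/def2-SVP in the gas phase, with each barrier counted from the minimum at the reactant end of the path, wherever nothing else is named. The charges are IAO charges and the bond orders are of Wiberg's kind, in the IAO basis.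

How do the bonds change along the path? The blind forecast that the path would run in one stage holds: along the path the bonds change in one stage. Where on the path does the transition state lie? The transition state lies at 52% of the stretch of the path in which the bonds change. As for its character, the blind forecast that the transition state would be late does not hold: judged by how far the bond changes have come at the transition state, 54% on average (under 40% early, over 60% late), the transition state is central; the per cent of the stretch says where it lies on the way, which is another measure. C7-C2 and C4-O5 are the bonds to watch here: the point at 51% of the stretch of the path in which the bonds change has an electronic energy at B3LYP-D3(BJ)/def2-SVP in the gas phase of 32.9 kcal/mol above the minimum at the reactant end of the path, with 1.78 Å for C7-C2 (bond order 0.60), 2.17 Å for C4-O5 (0.29).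

How high is the climb? The calculation gives a barrier that comes to 40.0 kcal/mol above the minimum at the reactant end of the path, in electronic energy at ωB97M-V/def2-TZVP//B3LYP-D3(BJ)/def2-SVP in the gas phase. The path's own energies give a barrier that comes to 32.9 kcal/mol above the minimum at the reactant end of the path, in electronic energy at B3LYP-D3(BJ)/def2-SVP in the gas phase. The blind forecast of 32.0 kcal/mol for the barrier in electronic energy above the minimum at the reactant end of the path at B3LYP-D3(BJ)/def2-SVP in the gas phase proved 0.9 kcal/mol too low, which counts as a hit.

Do the two breaking bonds change together or one after the other? The blind forecast that C4-O5 would change before C7-C2 along the path holds: along the path C4-O5 changes before C7-C2. In numbers, C4-O5 has made half of its change by 39% of the stretch of the path in which the bonds change, and C7-C2 has made half of its change by 59% of that stretch. At the transition state, C7-C2 is less advanced than C4-O5.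

C7-C2 and C4-O5 are again the bonds to read: the point at 97% of the stretch of the path in which the bonds change has an electronic energy at B3LYP-D3(BJ)/def2-SVP in the gas phase of 12.6 kcal/mol above the minimum at the reactant end of the path, with 2.35 Å for C7-C2 (bond order 0.09), 2.47 Å for C4-O5 (0.02). The point at 97% of that stretch is not the path's end: its energy stands 21.7 kcal/mol above the minimum at the product end of the path. The step has a reaction energy that comes to -9.1 kcal/mol between the minima at the two ends of the path, in electronic energy at B3LYP-D3(BJ)/def2-SVP in the gas phase.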